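What is the barrier of this step, when the calculation offers me several numbers for the same saddle point?

Start with the ring of five atoms in which the bonds change, and look at the reaction as drawn: `CC(C)/[CH:6]=[S+:7]/[O-:1].C1CC1[CH:9]=[CH2:2]>>CC(C)[C@@H:6]1[S:7][O:1][CH2:2][C@@H:9]1C1CC1`. The ring runs through C6, S7, O1, C2 and C9. The step drawn here, read from left to right, is a 1,3-dipolar cycloaddition of a sulfine (a thiocarbonyl oxide) to an alkene. On the left, C6 bears the isopropyl group, S7 carries a formal positive charge and O1 a formal negative charge. The alkene carbon C9 bears the cyclopropyl group, and C2 is its methylene end. The new bonds C6-C9 and O1-C2 close the ring. C6-S7 drops to a single bond, and C9-C2 drops to a single bond. The product drawn has no formal charges, and its two substituents stand on the neighbouring ring carbons C6 and C9. The transition state is endo, with cyclopropyl as the reference group.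

So two questions are open. How high is the climb to this saddle point, and how does its number move from one kind of energy to the next? We also want to know where the step ends.

We need a convention for the energies: barriers are counted from the separated molecules; unless something else is named they are given in electronic energy, in the gas phase, at ωB97M-V/def2-TZVP//B3LYP-D3(BJ)/def2-SVP. The starting point is a 22.6 kcal/mol barrier in electronic energy above the separated molecules at ωB97M-V/def2-TZVP//B3LYP-D3(BJ)/def2-SVP in the gas phase. Now bring in the zero-point term, and the step shows a 24.1 kcal/mol barrier in electronic energy with zero-point energy above the separated molecules at ωB97M-V/def2-TZVP//B3LYP-D3(BJ)/def2-SVP in the gas phase. Enthalpy comes next, with a 23.4 kcal/mol barrier in enthalpy above the separated molecules at ωB97M-V/def2-TZVP//B3LYP-D3(BJ)/def2-SVP in the gas phase. Free energy is the next kind, and here the saddle point stands at a 37.4 kcal/mol barrier in free energy (harmonic, 1 atm) above the separated molecules at ωB97M-V/def2-TZVP//B3LYP-D3(BJ)/def2-SVP in the gas phase. Going from electronic energy to free energy (harmonic, 1 atm) at B3LYP-D3(BJ)/def2-SVP in the gas phase raises the barrier, counted from the separated molecules, by 14.8 kcal/mol.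

Two settings of the free energy remain, the low modes and the standard state. The treatment of low modes after Grimme gives each vibration an entropy between that of a harmonic oscillator and that of a free rotor, nearer the rotor the softer the vibration, while zero-point energy and enthalpy stay harmonic. With that treatment the step has a 37.9 kcal/mol barrier in free energy (low modes after Grimme, 1 atm) above the separated molecules at ωB97M-V/def2-TZVP//B3LYP-D3(BJ)/def2-SVP in the gas phase. The other standard state gives a 35.5 kcal/mol barrier in free energy (harmonic, 1 M) above the separated molecules at ωB97M-V/def2-TZVP//B3LYP-D3(BJ)/def2-SVP in the gas phase. Both settings at once give a 36.0 kcal/mol barrier in free energy (low modes after Grimme, 1 M) above the separated molecules at ωB97M-V/def2-TZVP//B3LYP-D3(BJ)/def2-SVP in the gas phase.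

Where does the step lead? The geometry level gives a reaction energy of -30.9 kcal/mol in electronic energy between the minima at the two ends of the path at B3LYP-D3(BJ)/def2-SVP in the gas phase. The step has a reaction energy of -25.9 kcal/mol in electronic energy between the minima at the two ends of the path at ωB97M-V/def2-TZVP//B3LYP-D3(BJ)/def2-SVP in the gas phase.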